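`O=[C:3]=[CH:2]Br.C1COC(C[CH:1]=[O:5])O1`

Two new bonds have to be made here, C2-C1 and C3-O5, and nothing comes off either molecule. C2-C3 drops to a single bond; C1-O5 drops to a single bond. On one side sits the bromoketene `O=[C:3]=[CH:2]Br`: C2 carries the bromine and a hydrogen, and C3 is the ketene carbon with its own oxygen. On the other side sits the aldehyde `[O:5]=[CH:1]CC1OCCO1`: C1 is the carbonyl carbon, O5 is its oxygen, and a methylene link joins C1 to a ring acetal, which no bond change touches. The product `O=[C:3]1[O:5][C@@H:1](CC2OCCO2)[C@@H:2]1Br` has a four-membered ring of C1, C2, C3 and O5, with the bromine still on C2 and the acetal arm on C1.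

The saddle point and the minima on both sides of it were optimised at B3LYP-D3(BJ)/def2-SVP, and every other level here is a single point on those structures. What does it cost to reach that saddle point? And how much does the answer depend on the level used to price the same structures?

The level is B3LYP-D3(BJ)/def2-SVP in the gas phase and the energies are given in electronic energy, unless something else is named; a barrier is counted from the separated molecules. For the step as drawn, the calculation gives a barrier in electronic energy above the separated molecules at B3LYP-D3(BJ)/def2-SVP in the gas phase that comes to 9.5 kcal/mol. The same structures carry a barrier in electronic energy above the separated molecules at PBE0-D3(BJ)/def2-TZVP//B3LYP-D3(BJ)/def2-SVP in the gas phase that comes to 10.5 kcal/mol. A third figure for this saddle point is a barrier in electronic energy above the separated molecules at ωB97X-D/def2-TZVP//B3LYP-D3(BJ)/def2-SVP in the gas phase that comes to 16.9 kcal/mol.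

Now the other end of the step, the finished ring against the two starting molecules. The opening figure here is a -40.3 kcal/mol reaction energy in electronic energy between the separate, relaxed molecules of the two sides at B3LYP-D3(BJ)/def2-SVP in the gas phase. Beside it stands a -42.8 kcal/mol reaction energy in electronic energy between the separate, relaxed molecules of the two sides at PBE0-D3(BJ)/def2-TZVP//B3LYP-D3(BJ)/def2-SVP in the gas phase. The third figure is a -38.7 kcal/mol reaction energy in electronic energy between the separate, relaxed molecules of the two sides at ωB97X-D/def2-TZVP//B3LYP-D3(BJ)/def2-SVP in the gas phase.

Back to the barrier, then: what does each change of level do, measured against the level of the geometry? Going from B3LYP-D3(BJ)/def2-SVP to PBE0-D3(BJ)/def2-TZVP//B3LYP-D3(BJ)/def2-SVP, in electronic energy in the gas phase, moves the barrier, counted from the separated molecules, by 0.9 kcal/mol, which counts as about the same. For the remaining level, going from B3LYP-D3(BJ)/def2-SVP to ωB97X-D/def2-TZVP//B3LYP-D3(BJ)/def2-SVP, in electronic energy in the gas phase, raises the barrier, counted from the separated molecules, by 7.4 kcal/mol.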